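One bond has to break in `CO[C@H:2]1[CH:5]=[C:1](OC(C)(C)C)[C:9]1=O>>CO/[CH:2]=[CH:5]/[C:1](OC(C)(C)C)=[C:9]=O`: C9-C2, the ring bond between the carbonyl carbon C9 and the methoxy-bearing carbon C2. No new bond between separate atoms is drawn. Three bonds already present change their order: C9-C1 rises to a double bond, C5-C2 rises to a double bond, and C1-C5 drops to a single bond. The step drawn here, read from left to right, is an electrocyclic ring opening of a cyclobutenone to a vinylketene.

The reactant `CO[C@H:2]1[CH:5]=[C:1](OC(C)(C)C)[C:9]1=O` is a four-membered ring. Its ring atoms, in sequence, are C2, C5, C1 and C9. C2 carries the methoxy group and one hydrogen, C1 carries the tert-butoxy group, C9 carries the carbonyl oxygen, and the ring double bond joins C1 and C5. C2 is a stereocentre in the reactant. The product `CO/[CH:2]=[CH:5]/[C:1](=[C:9]=O)OC(C)(C)C` has no ring. Its four former ring carbons form an open chain, C2, C5, C1, C9, with the methoxy group still on C2 and the tert-butoxy group still on C1. C9 now stands between two double bonds, one to C1 and one to oxygen, and C2 keeps its hydrogen and is a stereocentre no longer. C5 keeps its hydrogen as well, and it stands between C2 and C1 in both drawings. The carbonyl oxygen stays on C9 in both drawings, and the two ether oxygens stay where they are.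

What follows is electronic energy at B3LYP-D3(BJ)/def2-SVP in the gas phase wherever nothing else is named, with each barrier counted from the minimum at the reactant end of the path. By bond order is meant the Wiberg bond order in the IAO basis. Do the bond changes come in a single stage or in several? Along the path the bonds change in one stage.

The bond to watch along the path is C9-C2, the one bond that breaks. In the calculation, 26% into the stretch of the path in which the bonds change, the electronic energy at B3LYP-D3(BJ)/def2-SVP in the gas phase stands at 15.4 kcal/mol above the minimum at the reactant end of the path; C9-C2 is 1.80 Å long (bond order 0.73). At what place on the path does C9-C2 pass the midpoint of its change? C9-C2 reaches half of its change at 49% of the stretch of the path in which the bonds change. Where does the transition state lie? The transition state comes at 55% of that stretch, and judged by how far the bond changes have come, the transition state is late. C9-C2 is again the bond to look at. On the computed path, 55% into the stretch of the path in which the bonds change, the electronic energy at B3LYP-D3(BJ)/def2-SVP in the gas phase stands at 25.0 kcal/mol above the minimum at the reactant end of the path; C9-C2 is 2.18 Å long (bond order 0.36). The point at 55% of that stretch is not the path's end: its energy stands 17.0 kcal/mol above the minimum at the product end of the path. The step comes with a reaction energy of 8.0 kcal/mol in electronic energy between the minima at the two ends of the path at B3LYP-D3(BJ)/def2-SVP in the gas phase.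

How high is the barrier of the step? The calculation arrives at a barrier in electronic energy above the minimum at the reactant end of the path at B3LYP-D3(BJ)/def2-SVP in the gas phase that comes to 25.0 kcal/mol, next to a barrier in electronic energy above the minimum at the reactant end of the path at ωB97M-V/def2-TZVP//B3LYP-D3(BJ)/def2-SVP in the gas phase that comes to 29.5 kcal/mol.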